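The bonds to be made in `CC(=O)c1cccc([C:3]#[N+:4][S-:9])c1.Br[C:7]#[CH:1]>>CC(=O)c1cccc(-[c:3]2[n:4][s:9][cH:1][c:7]2Br)c1` are C3-C7 and S9-C1, and the two bonds that change order on the way are C3-N4 and C7-C1. As drawn, from left to right, this step is a 1,3-dipolar cycloaddition of a nitrile sulfide to an alkyne.

None of the bonds drawn in the reactants breaks outright. One reactant, `CC(=O)c1cccc([C:3]#[N+:4][S-:9])c1`, carries the three-atom chain C3, N4, S9. C3 is triple-bonded to N4, N4 carries the formal positive charge, and S9, at the end of the chain, carries the formal negative charge. The other substituent on C3 is a benzene ring, and an acetyl group stands on that ring, meta to the ring carbon that holds C3. N4 has the two chain neighbours and nothing else, and S9 bears no substituent at all. The second reactant, `Br[C:7]#[CH:1]`, is bromoacetylene: C7 holds the bromine, C1 holds the hydrogen, and a triple bond joins the two carbons.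

The two new bonds pair the ends of these fragments in one definite way, as drawn. C7, the carbon with the bromine, is joined to C3, the carbon with the aryl group. C1, the carbon with the hydrogen, is joined to S9, the sulfur end of the chain.

The product, `CC(=O)c1cccc(-[c:3]2[n:4][s:9][cH:1][c:7]2Br)c1`, contains a five-membered ring of one nitrogen, one sulfur and three carbons. Going round that ring from the carbon that holds the aryl group, the labelled atoms run C3, N4, S9, C1, C7, and C7 closes back onto C3. The link between N4 and S9 is present on both sides of the equation. C3-N4, drawn as a triple bond in the reactant, is a ring bond of the product, and C7-C1, also drawn triple, is a ring bond as well. Each substituent stays on its atom: the aryl group on C3, now next to the bromine on C7, and the hydrogen on C1, now next to S9. The acetyl group stands two ring bonds from the carbon that holds C3, and its atoms carry no label in the reaction.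

A bond's progress is the share made of its change in Wiberg bond order from end to end of the path; the energies, electronic, in the gas phase, at B3LYP-D3(BJ)/def2-SVP, count from the complex of the two partners. The step has a barrier of 15.4 kcal/mol and a reaction energy of -75.8 kcal/mol. At the saddle point C3-C7 measures 2.41 Å (bond order 0.20) and S9-C1 measures 2.67 Å (bond order 0.25). The 205 steps of its class, computed alike, have a median of 18% for how far the two forming bonds have come at the saddle point, and eight of ten lie between 16% and 20%; here it is 18% on the mean: this step lies inside that span. Halved at the median of their reaction energies, -75.4 kcal/mol, these steps show a median of 17% at the saddle points of the more downhill half and of 19% in the other half: in this class the bonds have come less far at the saddle points of the more downhill steps; this step is of the more downhill half. Beside two other classes computed alike, from the most downhill on, each with its median reaction energy and the median of how far the bonds have come at its saddle points: this step's own class, 205 steps: -75.4 kcal/mol, 18%; 68 steps of the kind a [2+2] cycloaddition of two ketenes to a cyclobutane-1,3-dione: -27.8 kcal/mol, 39%; 34 steps of the kind a [2+2] cycloreversion of a beta-lactam to an alkene and an isocyanate: +13.8 kcal/mol, 66%. Eight of ten or more of the steps of this step's class keep within 2 points of its median; allow for as much on a next step of the class; less far the more downhill that next step is. On the same geometries the more reliable ωB97M-V/def2-TZVP gives this step a reaction energy of -84.5 kcal/mol. At ωB97M-V/def2-TZVP the median reaction energy for this step's class would be about -83 kcal/mol in place of -75.4 kcal/mol.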